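`N#C[C:5]#[N+:4][O-:3].CO[C:2]1=[CH:1]CCCC1=O>>CO[C@:2]12C(=O)CCC[C@H:1]1[O:3][N:4]=[C:5]2C#N`

`N#C[C:5]#[N+:4][O-:3].C[C:2]1=[CH:1]CCCC1=O>>C[C@:2]12C(=O)CCC[C@H:1]1[O:3][N:4]=[C:5]2C#N`

Read from left to right, both reactions drawn here are of one class: each is a 1,3-dipolar cycloaddition of a nitrile oxide to an alkene.

The two reactions differ at one place: the group on C2 is methoxy in the methoxy member and methyl in the methyl member. Each alkene is a six-membered cyclic ketone. Its double bond, C2-C1, begins at the ring carbon next to the carbonyl carbon; C2 carries the varied group, and C1 carries one hydrogen. Both members share one nitrile oxide, in which C5 bears a cyano group and is triple-bonded to N4, with a formal positive charge on N4 and a formal negative charge on O3. Two bonds form in the same step, C5-C2 and O3-C1, and no bond breaks. C2-C1 drops to a single bond, and C5-N4 drops to a double bond. The varied group sits directly on a reacting atom: C2 gains the new bond to C5 and keeps the group. Each product is bicyclic, with a five-membered ring of O3, N4, C5, C2 and C1 fused at C2-C1 to the cyclohexanone ring. In each product C2 bears the varied group, C5, C1 and the carbonyl carbon, C1 bears O3 and a hydrogen, and the cyano group stays on C5.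

Every barrier below is an electronic energy at B3LYP-D3(BJ)/def2-SVP; the two barriers have one kind of zero: the separated molecules; no lower barrier is named where the two lie within 1.0 kcal/mol; one set of geometries, from the gas phase, serves both media. In the gas phase the calculation gives 10.3 kcal/mol for the methoxy member and 9.4 kcal/mol for the methyl member; at 0.9 kcal/mol apart the two are too close to call. In a conductor-like polarizable continuum model of toluene, the methoxy member has a barrier of 11.8 kcal/mol and the methyl member one of 9.6 kcal/mol; between the two lies a gap of 2.2 kcal/mol, the methyl member being the lower. The methoxy member's barrier moves by +1.5 kcal/mol from the gas phase to the conductor-like model of toluene, the methyl member's by +0.2 kcal/mol; the gap between the two, counted as the methyl member's barrier less the methoxy member's, changes from -0.9 kcal/mol to -2.2 kcal/mol, by 1.3 kcal/mol. Across 781 counted pairs of 884 reactions in this class, the median size of a barrier's move is 0.9 kcal/mol, that of a gap's move 0.2 kcal/mol; 0.4 kcal/mol or less holds for eight of ten gaps; the order that is called in the gas phase, in 445 pairs, stands in the conductor-like model of toluene in 420, is turned round in none and is too close to call in 25; the count holds this pair too. Where a further pair of the class comes in, carry the gap over from the gas phase to the conductor-like model of toluene unchanged and allow 0.4 kcal/mol, which covers eight cases of ten; the barriers themselves move at least twice as far: 0.9 kcal/mol in the median against 0.2 kcal/mol; these numbers leave aside how near the continuum model comes to the truth. This pair's gap moves by 1.3 kcal/mol, beyond the 0.4 kcal/mol that eight of ten keep; too close to call in the gas phase, the pair's order is called in the conductor-like model of toluene: the methyl member has the lower barrier.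

How often such an estimate holds was counted on some computed cases of the class; for further cases it may hold less often.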